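The forecaster saw the open chain `N/[CH:7]=[CH:3]\[C:1](O)=[CH:9]\N`, the ring `N[CH:7]1[CH:3]=[C:1](O)[CH:9]1N`, the list of bonds that change, and the method to be used. It saw no energy, no distance and no bond order from the calculation.

What do the structures alone say? C7 and C9 are the two ends of a chain of four carbon atoms, and each carries an amino group. C1 carries the hydroxy group. C9-C7 forms, and that closes a ring of four atoms. In the drawings C1-C9 drops to a single bond, C3-C7 drops to a single bond, and C1-C3 rises to a double bond.

How high did the forecaster place the barrier? The forecaster reasoned that the unsubstituted ring closure already costs energy and has to pay for the twisting of both chain ends. It thought that the lone pairs of the two amino groups and of the hydroxy group would stabilise the open chain. The amino groups were expected to give up that stabilisation once they stand on saturated ring carbons, while the hydroxy group would keep its place on a double bond. The barrier should therefore lie somewhat above that of the unsubstituted case, in the forecaster's view.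

Where did it place the transition state? The forecaster argued that a stabilised reactant would make the closure cost more energy, and that the transition state should then shift toward the product. It expected the two chain ends to stand close to each other at that point.

What does the geometry look like? The calculation gives C9-C7 at 2.19 Å at the transition state, and C9-C7 at 1.61 Å at the product end of the path. The path runs in one stage.

How far have the bonds gone at the saddle point? A word on definitions: charges are IAO charges and bond orders are Wiberg bond orders in the IAO basis, at B3LYP-D3(BJ)/def2-SVP. The calculation gives C9-C7 with a bond order of 0.45 at the transition state, and C9-C7 stands at 46% of its change in bond order. Around the ring it finds C1-C9 with a bond order of 1.24, C1-C3 with a bond order of 1.51 and C3-C7 with a bond order of 1.25.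

Does charge build up on the two ends? The calculation gives C9 with a charge of -0.11 e at the reactant end of the path and C7 with a charge of -0.03 e. At the saddle point it gives C9 with a charge of -0.08 e at the transition state and C7 with a charge of -0.02 e.

What does the closure cost? For the energies, what follows is electronic energy at ωB97M-V/def2-TZVP on geometries from B3LYP-D3(BJ)/def2-SVP in the gas phase wherever nothing else is named, with each barrier counted from the minimum at the reactant end of the path. The calculation gives a barrier of 43.9 kcal/mol in electronic energy above the minimum at the reactant end of the path at ωB97M-V/def2-TZVP//B3LYP-D3(BJ)/def2-SVP in the gas phase. For the ring against the chain it gives a reaction energy of 12.9 kcal/mol in electronic energy between the minima at the two ends of the path at ωB97M-V/def2-TZVP//B3LYP-D3(BJ)/def2-SVP in the gas phase.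

Now the verdicts, item by item. On the height: the blind forecast of 40.0 kcal/mol for the barrier in electronic energy above the minimum at the reactant end of the path at ωB97M-V/def2-TZVP//B3LYP-D3(BJ)/def2-SVP in the gas phase came out 3.9 kcal/mol too low. On the distance between the chain ends: the blind forecast of 2.12 Å for C9-C7 at the transition state came out 0.07 Å too short, which counts as a hit. On the place along the path: the blind forecast that the transition state would be late does not hold: the transition state is central.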